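The bonds first, on this step: `[Rh+2:5]<-1<-2<-3<-4([O:1]C(C(C)(C)C)=[O:6])(<-[cH]5[cH]4[cH]1[cH]3[cH-]52)<-[n:2]1c(-c2[cH:3]cc(Cl)s2)ccc(n1)NN>>[Rh+2:5]<-1<-2<-3<-4<-5(<-[cH]6[cH-]1[cH]2[cH]4[cH]63)([c:3]1c(-c2[n:2]5nc(cc2)NN)sc(Cl)c1)<-[O:1]=C(C(C)(C)C)[OH:6]` As drawn, Rh5-C3 and H3-O6 form, and C3-H3 breaks. The step is a carbon-hydrogen cleavage at rhodium in which a bound carboxylate takes the hydrogen. The ligands on Rh5 at the start include cyclopentadienyl and pivalate. The pyridazine ring holds Rh5 through N2, a chlorinated thiophene hangs on the ring carbon beside N2, and a hydrazinyl group sits across the pyridazine ring. It is not drawn, but at the start C3 is in contact with Rh5. The complex holds a single positive charge in all, and the counterion was left out. The neural network potential OrbMol v2 yielded the energies and structures.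

A blind forecast came first, made from the drawing, the type of step and a note on the start, with no number in view. The forecaster took Rh5 as a cationic, formally trivalent centre whose bare cyclopentadienyl ring, free of methyl donors, left it fairly electrophilic, and judged that with N2 holding the metal and C3 already leaning on it, much of the cost of bringing that bond to the metal had been paid. O6 then only had to swing in and take H3 through a six-membered arrangement, helped by a fairly strong base and a positive metal that acidified the C3-H3 bond, while the hydrazinyl group slightly enriched the metal, the chlorine mildly acidified H3 and the tert-butyl group sat remote. Part of the lean of C3 on the metal still had to be given up, so the forecaster settled on a modest barrier. The product looked like a five-membered metallacycle with a strong metal-aryl bond and pivalic acid still held through its carbonyl oxygen, which pointed to mild exothermicity. The saddle point was pictured as somewhat late in metal-carbon terms, with Rh5-C3 already short and the proton roughly midway in transit.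

The geometry comes first. Rh5-C3 moves from 2.50 Å in the reactant form to 2.19 Å in the transition structure and to 2.02 Å in the product form. The forecast of 2.17 Å for Rh5-C3 in the transition state lay 0.02 Å too short. C3-H3 is 1.08 Å in the reactant form and 1.27 Å at the saddle point. The guess of 1.34 Å for C3-H3 in the transition state came out 0.07 Å too long. H3-O6 is 1.38 Å at the saddle and 0.98 Å in the product form. At the transition state the angle C3-H3-O6 comes to 167°. Rh5-O1 is 2.03 Å in the reactant form, 2.06 Å in the transition structure and 2.13 Å in the product form. At the saddle point the angle O1-Rh5-C3 comes to 99°. The angle N2-Rh5-C3 goes from 78° in the transition state to 79° in the product form.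

Now the energies. OrbMol v2 aims to copy ωB97M-V/def2-TZVPD, and a small network taught at this level on similar steps corrected its electronic energies. Zero-point energy is missing from the electronic energies, and a hydrogen moves in this step. Barriers count from the starting form, as gas-phase electronic energy. The path passes through a saddle point 5.8 kcal/mol above the start. The path began from a single initial conformer. The forecast of 11.0 kcal/mol for the barrier proved 5.2 kcal/mol too high. The barrier starts from the form with one free carboxylate arm, not from the chelate. The end lies 14.7 kcal/mol below the start. The guess for the end minus the start, -4.0 kcal/mol, turned out 10.7 kcal/mol too high. The product form faces a return barrier of 20.5 kcal/mol.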